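The reactant `C[C:2](C)=[N:1][N:6]=[C:8](N)N` is an open chain built around the sequence C2, N1, N6, C8. C2 carries two methyl groups and is drawn with a double bond to N1. N1 is joined by a single bond to N6, and N6 is drawn with a double bond to C8, which carries two amino groups. Each end carbon thus bears two substituents of one kind, methyl at C2 and amino at C8, while the two inner nitrogen atoms bear nothing beyond their chain neighbours.

The product `C[C:2]1(C)[N:6]2[N:1]1[C:8]2(N)N` keeps every atom and every substituent in place and differs only in how the four chain atoms are connected. The C8-N1 bond forms and the C2-N6 bond forms, each carbon reaching across to the nitrogen that was not its neighbour. C8-N6 drops to a single bond, and C2-N1 drops to a single bond as well. The nitrogen-nitrogen bond remains and becomes the shared edge of two fused three-membered rings, one holding the dimethyl carbon and the other the diamino carbon. With labels the step reads `C[C:2](C)=[N:1][N:6]=[C:8](N)N>>C[C:2]1(C)[N:6]2[N:1]1[C:8]2(N)N`.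

At the saddle point the reacting atoms form a ring of four atoms. Its geometry, and those of the minima on both sides, were optimised at B3LYP-D3(BJ)/def2-SVP in the gas phase; the other levels are single points on these structures. Two questions are open. How high is the climb to a saddle point at which two double bonds are given up for two small rings? And by how much does that number differ when the energy is evaluated at another level?

As a convention, what follows is electronic energy at B3LYP-D3(BJ)/def2-SVP in the gas phase wherever nothing else is named, with each barrier counted from the minimum at the reactant end of the path.

The shifts are taken in turn, starting with the level that shares its basis set with the geometry's own level. For this level, going from B3LYP-D3(BJ)/def2-SVP to B3LYP/def2-SVP//B3LYP-D3(BJ)/def2-SVP, in electronic energy in the gas phase, raises the barrier, counted from the minimum at the reactant end of the path, by 1.2 kcal/mol. Next comes a level with a different name in both parts: going from B3LYP-D3(BJ)/def2-SVP to M06-2X/def2-TZVP//B3LYP-D3(BJ)/def2-SVP, in electronic energy in the gas phase, lowers the barrier, counted from the minimum at the reactant end of the path, by 4.2 kcal/mol. For the remaining level, going from B3LYP-D3(BJ)/def2-SVP to ωB97M-V/def2-TZVP//B3LYP-D3(BJ)/def2-SVP, in electronic energy in the gas phase, lowers the barrier, counted from the minimum at the reactant end of the path, by 5.4 kcal/mol.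

The barriers themselves come in the same order: keeping the structures of the saddle point and of the minima on both sides as B3LYP-D3(BJ)/def2-SVP gave them, the barrier in electronic energy above the minimum at the reactant end of the path in the gas phase is 91.4 kcal/mol at B3LYP-D3(BJ)/def2-SVP, 92.6 kcal/mol at B3LYP/def2-SVP, 87.2 kcal/mol at M06-2X/def2-TZVP and 86.0 kcal/mol at ωB97M-V/def2-TZVP.

The energy of the bicyclic product relative to the open chain is the remaining quantity. At the geometry's own level the calculation yields a reaction energy of 57.9 kcal/mol in electronic energy between the minima at the two ends of the path at B3LYP-D3(BJ)/def2-SVP in the gas phase. The single point with the same basis set has a reaction energy of 59.0 kcal/mol in electronic energy between the minima at the two ends of the path at B3LYP/def2-SVP//B3LYP-D3(BJ)/def2-SVP in the gas phase. The third level returns a reaction energy of 49.1 kcal/mol in electronic energy between the minima at the two ends of the path at M06-2X/def2-TZVP//B3LYP-D3(BJ)/def2-SVP in the gas phase. The fourth level comes out with a reaction energy of 49.8 kcal/mol in electronic energy between the minima at the two ends of the path at ωB97M-V/def2-TZVP//B3LYP-D3(BJ)/def2-SVP in the gas phase.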